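All the forecaster had to go on was the drawn reaction, `[H]/[N:5]=[C:7]1\C[C:1](C)=[C:8]1N.[H][H]>>C[CH:1]1C[C:7]([NH2:5])=[C:8]1N`, the list of bonds that change, and the method to be used. It saw no geometry, no energy and no bond order. For the names used below, partner A is `[H][H]`, which bears Ha and Hb, and partner B is `[H]/[N:5]=[C:7]1\C[C:1](C)=[C:8]1N`, which bears C1, N5, C7 and C8.

The drawing itself is plain enough. Partner B is a four-membered carbon ring with a double bond inside it, an imine hanging off C7, an amino group on C8 and a methyl group on C1. Going from N5 through C7 and C8 to C1 gives a chain of four atoms with a hydrogen arriving at each end. C1-Hb forms, N5-Ha forms, and Hb-Ha breaks. With the two hydrogens counted in, the reacting atoms close a ring of six at the transition state.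

The forecaster reasoned that splitting dihydrogen in this way should be costly, since its bond was thought to be strong, nonpolar and in need of stretching while the new bonds still give back little. It expected two features to ease the climb. The amino group on C8, whose lone pair in fact donates to C1, was mistakenly thought to push electron density toward the imine and make N5 basic, so that the two hydrogens could move with some separation of charge. The methyl group on C1 was expected to help the developing carbon centre only slightly. The forecaster thought that a product with a double bond inside the small ring would offer no great pull. As for the geometry, the forecaster pictured Hb-Ha stretched but not yet parted, and it expected C1-Hb to be still long. With making and breaking both partly done, the forecaster judged that the transition state should sit midway along the path.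

Now to the optimised saddle point, starting with the bond to carbon. The structure has C1-Hb at 1.56 Å at the transition state, against C1-Hb at 1.11 Å at the product end of the path. The blind forecast of 1.55 Å for C1-Hb at the transition state came out 0.01 Å too short, which counts as a hit. The bond inside partner A starts with Hb-Ha at 0.77 Å at the reactant end of the path and stands with Hb-Ha at 1.10 Å at the transition state. For that distance, the forecast of 1.00 Å for Hb-Ha came out 0.10 Å too short, which counts as a hit.

How far along is the whole set of bonds? A word on terms: by bond order is meant the Wiberg bond order in the IAO basis, by charge the IAO charge, at B3LYP-D3(BJ)/def2-SVP. On that measure, the three forming and breaking bonds have made 51% of their change in bond order on average at the transition state. On the place of the saddle point, the blind forecast that the transition state would be central holds: this is a central transition state.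

That leaves the height of the climb. The convention is this: what follows is electronic energy at M06-2X/def2-TZVP on geometries from B3LYP-D3(BJ)/def2-SVP in the gas phase wherever nothing else is named, with each barrier counted from the complex of the two partners. The calculation gives a barrier of 56.4 kcal/mol in electronic energy above the complex of the two partners at M06-2X/def2-TZVP//B3LYP-D3(BJ)/def2-SVP in the gas phase. The blind forecast of 36.0 kcal/mol for the barrier in electronic energy above the complex of the two partners at M06-2X/def2-TZVP//B3LYP-D3(BJ)/def2-SVP in the gas phase came out 20.4 kcal/mol too low.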